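Student: I keep seeing several different numbers quoted as the barrier of one and the same saddle point, so which of them is the barrier?

Tutor: Let us start with the bonds, on a concrete case: `CCC[C:8]#[N+:9][N-:2]/[C:3](OC)=[N:5]/C>>CCC[c:8]1[n:9][n:2][c:3](OC)[n:5]1C`. C8-N5 is the new bond, and in the drawing no bond breaks. The atoms that close it sit at the two ends of an open chain: C8, which carries the propyl group, is joined to N9, N9 to N2, N2 to C3, and C3 to N5, which carries the methyl group. C3 also holds the methoxy group. On the left, N9 bears a formal plus charge and N2 a formal minus charge; on the right both charges are gone. The electrons have to be redrawn along the chain as well. C3-N5 drops to a single bond, and N2-C3 rises to a double bond. C8-N9, drawn triple on the left, stands inside the ring on the right. The product has a five-membered ring with three nitrogen atoms and two carbon atoms.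

As drawn, from left to right, this step is a ring closure of an N-imidoyl nitrile imine to a 4H-1,2,4-triazole.

The drawing tells us what has to happen, and it leaves three things open. How high is the saddle point between these two structures? From which point on the energy surface is that height counted? And how far does the figure move when the same geometries are taken to other levels?

A barrier is a difference between two energies, so it needs a stated starting point. We fix that at once: unless something else is named, barriers are counted from the reactant at its lowest located minimum and given in electronic energy, in the gas phase, at ωB97M-V/def2-TZVP//B3LYP-D3(BJ)/def2-SVP. With that settled, this step has a barrier that comes to 5.3 kcal/mol above the reactant at its lowest located minimum, in electronic energy at ωB97M-V/def2-TZVP//B3LYP-D3(BJ)/def2-SVP in the gas phase.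

There is one molecule on the left, so no pair of separated partners enters the count. The minimum at the reactant end of the path is a starting point of its own, though, and counted from there the calculation has a barrier that comes to 5.3 kcal/mol above the minimum at the reactant end of the path, in electronic energy at ωB97M-V/def2-TZVP//B3LYP-D3(BJ)/def2-SVP in the gas phase.

Now keep the geometries and change the level. On the geometries optimised at B3LYP-D3(BJ)/def2-SVP, the saddle point's and those of the minima on both sides, the barrier in electronic energy above the reactant at its lowest located minimum in the gas phase comes to 6.9 kcal/mol at B3LYP-D3(BJ)/def2-SVP, 5.9 kcal/mol at B3LYP-D3(BJ)/6-31G(d), 7.8 kcal/mol at M06-2X/def2-TZVP, 7.0 kcal/mol at PBE0-D3(BJ)/def2-SVP and 5.3 kcal/mol at ωB97M-V/def2-TZVP.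

How far does each of these stand from the level of the geometry itself? Take them one at a time. For the first, from B3LYP-D3(BJ)/def2-SVP to B3LYP-D3(BJ)/6-31G(d)//B3LYP-D3(BJ)/def2-SVP the barrier, counted from the reactant at its lowest located minimum, moves by 1.0 kcal/mol: the two values count as about the same; both barriers are in electronic energy in the gas phase. For the second, from B3LYP-D3(BJ)/def2-SVP to M06-2X/def2-TZVP//B3LYP-D3(BJ)/def2-SVP the barrier, counted from the reactant at its lowest located minimum, moves by 0.9 kcal/mol: the two values count as about the same; both barriers are in electronic energy in the gas phase. And for the third, from B3LYP-D3(BJ)/def2-SVP to PBE0-D3(BJ)/def2-SVP//B3LYP-D3(BJ)/def2-SVP the barrier, counted from the reactant at its lowest located minimum, moves by 0.1 kcal/mol: the two values count as about the same; both barriers are in electronic energy in the gas phase.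

Last, where does the step lead? It has a reaction energy that comes to -56.8 kcal/mol between the minima at the two ends of the path, in electronic energy at ωB97M-V/def2-TZVP//B3LYP-D3(BJ)/def2-SVP in the gas phase. It also has a reaction energy that comes to -49.5 kcal/mol between the minima at the two ends of the path, in electronic energy at B3LYP-D3(BJ)/def2-SVP in the gas phase.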